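Notes to self on a hydrogen shift, forecast against calculation. What the forecaster could see: the two drawn structures, the bonds that change, the level and the medium. What it had no sight of: any length, bond order or energy of the calculation.

The step is `N#C[CH:8](N)[C-:6]=[NH2+:3]>>N#C/[C:8](N)=[CH:6]/[NH2:3]`. In the reactant `N#C[CH:8](N)[C-:6]=[NH2+:3]`, H8 sits on C8, which also carries a cyano group and an amino group. Its neighbour C6 is drawn with a formal negative charge and a double bond to N3, which is drawn with the positive charge. In the product `N#C/[C:8](N)=[CH:6]/[NH2:3]`, the former H8 sits on C6 and no formal charges are drawn. So C8-H8 breaks and C6-H8 forms. C8-C6 rises to a double bond and N3-C6 drops to a single bond. The reacting atoms H8, C8 and C6 make a ring of three atoms at the transition state.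

The forecaster reasoned that the reactant should behave like a singlet carbene with a strong donor next to the divalent carbon. It reasoned that H8 would be shared between the two carbons in a bridged arrangement. The forecaster thought that the nitrogen next to C6 would make the acceptor orbital there less available, so the barrier should not be small. The forecaster argued that the loss of the charge separation and the conjugated product should make the step strongly exothermic, and that this should keep the barrier moderate. The forecaster concluded that the transition state should therefore be early. It expected H8 to be still closer to C8 than to C6.

The saddle point and the energies are the RGD1 data set's: electronic energies at B3LYP-D3/TZVP in the gas phase, each side as the set optimised it. The set assigned the saddle point to this reaction with a trained classifier and reports no path followed from it at a DFT level. Bond orders (Wiberg, IAO basis) and IAO charges are ours, at B3LYP-D3(BJ)/def2-SVP on the set's geometries. The set lists the step the other way round, so the barrier at the set's level is counted from the set's energies of the saddle point and of the side told here as the reactant.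

Geometry comes up front in these notes. The optimised saddle point has C8-H8 at 1.33 Å at the transition state. On that breaking bond: the forecast of 1.25 Å for C8-H8 is 0.08 Å shorter than the calculated value and counts as a hit. The partner distance in the three-atom ring is C6-H8 at 1.36 Å. The forecast of 1.40 Å for C6-H8 is 0.04 Å longer than the calculated value and counts as a hit.

Next the bond orders, same picture. The hydrogen is bound on both sides, with a C8-H8 bond order of 0.44 and a C6-H8 bond order of 0.41. The skeleton shows a C8-C6 bond order of 1.28 and an N3-C6 bond order of 1.36. As shares of the change between reactant and product: C8-H8 has made 51% of its change in bond order, and C6-H8 has made 43% of its change in bond order. The two forming and breaking bonds have made 47% of their change in bond order on average. As for where the saddle point stands between the two sides, the blind forecast that the transition state would be early does not hold: this is a central transition state.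

Now the energies. The calculation gives a reaction energy that comes to -42.3 kcal/mol. For the way back there is a 68.6 kcal/mol reverse barrier above the product. In the forward direction the saddle point means a barrier above the reactant that comes to 26.3 kcal/mol. For the height of the climb, the blind forecast of 25.0 kcal/mol for the barrier lies 1.3 kcal/mol under the calculated value and counts as a hit.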